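`C[C@@H](CO)[NH:3][CH:5]=O`

The bonds to sort out are H3-H5, C5-H5, N3-H3 and N3-C5, in this reaction: `C[C@@H](CO)[NH:3][CH:5]=O>>C[C@@H](CO)[N:3]=[C:5]=O.[H][H]`. What is called its class here: steps of two public data sets, computed anew, whose bonds form, break and change in order between the same elements and in the same pattern as this one's.

The starting material, `C[C@@H](CO)[NH:3][CH:5]=O`, is a formamide built on a small amino alcohol. Nitrogen N3 carries three things: its hydrogen H3, the formyl carbon C5 and a carbon stereocentre. That stereocentre bears a methyl group, a hydroxymethyl group and one hydrogen of its own. The formyl carbon C5 carries H5, N3 and a doubly bonded oxygen. The two hydrogens that react are therefore bonded to neighbouring atoms, H3 to N3 and H5 to C5, with the N3-C5 bond between them. One molecule goes in, with no partner, base or catalyst drawn, and two molecules come out.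

Now the changes. C5-H5 breaks and N3-H3 breaks. H3-H5 forms, and those two hydrogens leave as a hydrogen molecule, `[H][H]`. N3-C5 rises to a double bond. At the saddle point the reacting atoms form a ring of four atoms: N3, H3, H5 and C5. The other product, `C[C@@H](CO)[N:3]=[C:5]=O`, is an isocyanate: N3 and C5 bear no hydrogen, and C5 has a double bond on each side, to N3 and to its oxygen. The methyl group and the hydroxymethyl group with its free hydroxyl take no part, and the stereocentre is drawn the same on both sides.

Barriers from the minimum at the reactant end of the path, in electronic energy, in the gas phase, on geometries optimised at B3LYP-D3(BJ)/def2-SVP. The barrier of this step: 86.6 kcal/mol at M06-2X/def2-TZVP; 85.7 kcal/mol at ωB97M-V/def2-TZVP; the move, -0.9 kcal/mol. Among the 52 steps of its class computed alike the median move is -1.1 kcal/mol; between -1.6 kcal/mol and -0.6 kcal/mol lie eight of ten: this step lies inside that span. What to allow for on a next step of this class computed alike: 0.5 kcal/mol around the barrier at M06-2X/def2-TZVP with the class's median added, as in eight of ten or more of these steps. For this step the sum is 85.5 kcal/mol and the barrier at ωB97M-V/def2-TZVP 85.7 kcal/mol: 0.2 kcal/mol apart, within the allowance; with nothing added the two barriers lie 0.9 kcal/mol apart; this step is itself among the 52 steps counted.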